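`c1ccc([N+:7]([CH-:1][CH:8]=[CH2:9])=[CH2:4])cc1`

The bonds to be made and broken all lie on one chain of five atoms, C4, N7, C1, C8 and C9, in `c1ccc([N+:7]([CH-:1][CH:8]=[CH2:9])=[CH2:4])cc1>>c1ccc([N:7]2[CH:1]=[CH:8][CH2:9][CH2:4]2)cc1`.

As drawn, from left to right, this step is a 1,5-electrocyclisation of a C-vinyl azomethine ylide.

Which bond is new? C4-C9 forms. C4 and C9 are the two ends of the chain, so the chain closes on itself. Each of these two atoms is a methylene end in the reactant, one attached to N7 by a double bond, the other attached to C8 by a double bond.

What becomes of those two double bonds? N7-C4 drops to a single bond. C8-C9 drops to a single bond as well. Neither link is cut, so every atom of the chain stays attached to its neighbours, and the list of changes holds no bond that is broken outright. The electrons of the drawn structures move along the chain instead, and one further change completes the count: C1-C8 rises to a double bond.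

What happens to the formal charges? The reactant `[CH2:9]=[CH:8][CH-:1][N+:7](=[CH2:4])c1ccccc1` carries a plus charge on N7 and a minus charge on C1, and the molecule as a whole is neutral. The product `C1=CN(c2ccccc2)CC1` carries no formal charge on any atom.

What sits on the reacting atoms? N7 bears a phenyl group, on both sides of the reaction. C1 bears one hydrogen and is the carbon that holds the vinyl group, made up of C8 and C9. C8 bears one hydrogen, and C9 and C4 bear two hydrogens each. The phenyl group is the only substituent on the chain other than hydrogen, and the four carbons of the chain carry no other group.

What does the product look like? It has a five-membered ring of one nitrogen and four carbons, with one double bond in that ring. The double bond now lies between C1 and C8, so C1 stands between the ring nitrogen and the double bond's other carbon. C4 and C9 are two neighbouring methylene groups of the ring. The phenyl ring is drawn alike on both sides of the reaction.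

At B3LYP-D3(BJ)/def2-SVP in the gas phase: electronic energies, counted from the minimum at the reactant end of the path; a bond's progress is the share made of its change in Wiberg bond order between the path's two ends.

The barrier comes to 8.9 kcal/mol, the reaction energy to -42.5 kcal/mol.

At the saddle point C4-C9 measures 2.48 Å (bond order 0.44).

31%: so far the forming bond has come at the saddle point; over 95 steps of the class, computed alike, the median is 31%, and the middle eight tenths run from 30% to 33%: this step lies at that median.

Cut in two at their median reaction energy, -40.9 kcal/mol, these steps stand so: the more downhill half has its saddle points at a median of 31%, the other half at 32%: within a point of each other: in this class the two halves do not part; this step is of the more downhill half.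

From class to class: of the 154 classes computed alike, the third whose median reaction energies are the most downhill (-108.0 kcal/mol to -35.0 kcal/mol) has its classes' saddle points at a median of 26%, the middle third 39%, the third at the uphill end (-10.0 kcal/mol to +38.3 kcal/mol) 51%; this step's class, at -40.9 kcal/mol, is of the first third; for related steps textbooks know this direction, the more downhill the earlier the saddle point, as the Hammond postulate.

Eight of ten or more of the steps of this step's class keep within 2 points of its median; allow for as much on a next step of the class.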